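In `CC1[NH:9][N:2]1[O:8][C:3](N)=O` a three-membered ring is built from one carbon and the two nitrogens N2 and N9. The ring carbon carries a methyl group. N9 carries a hydrogen, and N2 carries the oxygen O8. O8 is in turn bonded to the carbonyl carbon C3, which also holds an amino group. In the product `CC([N:2]=[O:8])[NH:9][C:3](N)=O` the three-membered ring is gone. The carbamoyl group now sits on N9, and N2 and O8 make up a nitroso group on the former ring carbon. Read off the labelled reaction `CC1[NH:9][N:2]1[O:8][C:3](N)=O>>CC([NH:9][C:3](N)=O)[N:2]=[O:8]`, N9-C3 forms, C3-O8 breaks and N9-N2 breaks, while N2-O8 rises to a double bond. The reacting atoms N9, C3, O8 and N2 form a ring of four atoms at the transition state.

From the structures alone, the forecaster pictured N9 reaching across with its lone pair to the carbonyl carbon C3. It reasoned that C3 would take on a tetrahedral character as the new bond grows, and that only then should the bond from C3 to O8 lengthen. The forecaster thought that the release of O8 would be tied to the opening of the nitrogen-nitrogen bond. One transition state was expected, but with two recognisable stages: an addition, then a collapse. The forecaster argued that the four-membered arrangement should make the climb costly, while the opening of the small ring and the new nitroso group should keep it in check. The forecaster judged that the transition state would sit in the middle of the path.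

Two conventions are needed for following the path. For the energies, unless something else is named, an energy here is an electronic energy at B3LYP-D3(BJ)/def2-SVP in the gas phase, and a barrier is counted from the minimum at the reactant end of the path. For the bonds, by bond order is meant the Wiberg bond order in the IAO basis.

What to look at where the bond changes start is the distance between N9 and the carbonyl carbon, and the state of the two bonds that are to break: at 1% of the stretch of the path in which the bonds change the electronic energy at B3LYP-D3(BJ)/def2-SVP in the gas phase is 19.3 kcal/mol above the minimum at the reactant end of the path, with N9-C3 at 2.21 Å (bond order 0.07), C3-O8 at 1.45 Å (0.86), N9-N2 at 1.45 Å (0.99).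

The next thing to ask is where the top of the path lies. In the calculation, the transition state comes at 44% of the stretch of the path in which the bonds change. The climb to it comes out as a barrier of 44.9 kcal/mol in electronic energy above the minimum at the reactant end of the path at B3LYP-D3(BJ)/def2-SVP in the gas phase. A single-point energy on the same geometry yields a barrier of 45.1 kcal/mol in electronic energy above the minimum at the reactant end of the path at ωB97M-V/def2-TZVP//B3LYP-D3(BJ)/def2-SVP in the gas phase. On the height, the blind forecast of 30.0 kcal/mol for the barrier in electronic energy above the minimum at the reactant end of the path at B3LYP-D3(BJ)/def2-SVP in the gas phase lies 14.9 kcal/mol under the calculated value. The blind forecast that the transition state would be central holds: judged by how far the bond changes have come, the transition state is central.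

Just past the top, the point of interest is how the two bonds at C3 stand against the nitrogen-nitrogen bond of the ring: at 51% of the stretch of the path in which the bonds change the electronic energy at B3LYP-D3(BJ)/def2-SVP in the gas phase is 43.6 kcal/mol above the minimum at the reactant end of the path, with N9-C3 at 1.62 Å (bond order 0.69), C3-O8 at 1.95 Å (0.29), N9-N2 at 1.56 Å (0.79).

Which bond changes when along the whole stretch? Concerning the carbamoyl transfer itself, the blind forecast that N9-C3 would change before C3-O8 along the path does not hold: along the path C3-O8 and N9-C3 change together. For the ring bond, along the path C3-O8 changes before N9-N2, and along the path N9-N2 lags behind N9-C3. In timing, then, the guess that the release of O8 would be tied to the opening of the nitrogen-nitrogen bond does not hold. As to how the path is divided, the blind forecast that the path would run in two stages does not hold: along the path the bonds change in one stage.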